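Which bonds have to be made and broken in `CC(C)O[C:4](/[CH:6]=[CH:9]\[CH:7]=[CH:2]\C)=[C:3]=O>>CC(C)O[C:4]1=[CH:6][CH:9]=[CH:7][C@H:2](C)[C:3]1=O`? As drawn, from left to right, this step is a six-electron ring closure of a dienylketene to a cyclohexa-2,4-dienone. Take the left side: what is it? An open chain. C3 and C4 are the two carbons of the ketene; C3 carries the oxygen by a double bond, and C4 carries an isopropoxy group. From C4 the chain runs through C6, C9 and C7 to C2, which bears a methyl group and one hydrogen. C6 and C9 share a double bond, and C7 and C2 share another. Now the right side: a six-membered ring. Its members are C3, C4, C6, C9, C7 and C2, with C3 as a carbonyl carbon. What is new there? One bond, C3-C2, which closes the ring. And what is gone? No pair of atoms comes apart; the rest of the change lies in the drawn bond orders. C3-C4 drops to a single bond. C4-C6 rises to a double bond. C6-C9 drops to a single bond. C9-C7 rises to a double bond. C7-C2 drops to a single bond. C2 now holds four single bonds, to C3, C7, the methyl carbon and its hydrogen, and the product is drawn with one configuration at that centre. All energies are electronic energies in the gas phase; both levels are run on one set of geometries, from B3LYP-D3(BJ)/def2-SVP; by reaction energy is meant the difference between the reactant and the product, each at its lowest located minimum. The reaction energy of this step is -33.7 kcal/mol at B3LYP-D3(BJ)/def2-SVP, -30.0 kcal/mol at B3LYP-D3(BJ)/def2-TZVP: a shift of +3.7 kcal/mol. Over 127 counted steps of this class, the median shift is +3.3 kcal/mol, with eight of ten between +2.5 kcal/mol and +4.2 kcal/mol; this step is among those counted and lies inside that span. For a further step in this class, add 3.3 kcal/mol to the value at B3LYP-D3(BJ)/def2-SVP, and the result estimates its reaction energy at B3LYP-D3(BJ)/def2-TZVP, usually to within 0.9 kcal/mol, as far as that span reaches from the median; it is the shift's spread that the margin measures: how near either level comes to the true value is another matter. Worked on this step, -33.7 kcal/mol plus 3.3 kcal/mol makes -30.4 kcal/mol, against -30.0 kcal/mol at B3LYP-D3(BJ)/def2-TZVP, a gap of 0.4 kcal/mol, inside the margin.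

How often such an estimate holds was counted on some computed cases of the class; for further cases it may hold less often.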